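The reaction as drawn is `CC(=O)[C:5]#[N+:2][O-:9].CC[C:4]#[CH:3]>>CC[c:4]1[c:5](C(C)=O)[n:2][o:9][cH:3]1`. On the left, an acetyl group sits on C5, the carbon end of the nitrile oxide `CC(=O)[C:5]#[N+:2][O-:9]`, so a carbonyl carbon stands next to this reacting atom. From C5 the chain runs through N2 to O9. C5-N2 is drawn as a triple bond, N2 bears a formal positive charge, O9 bears a formal negative charge, and neither N2 nor O9 carries a substituent. The alkyne `[CH:3]#[C:4]CC` has an ethyl group on C4 and a hydrogen on C3, so C3 is the terminal carbon of the triple bond C4-C3.

Each molecule thus presents two ends: C5 and O9 on one side, C4 and C3 on the other. Which end meets which? The product `CC[c:4]1[cH:3][o:9][n:2][c:5]1C(C)=O` answers this as drawn: C5 is bonded to C4, and O9 is bonded to C3. C5-C4 and O9-C3 form in the same step, and these two new bonds close an isoxazole. Its ring has five atoms, read around as O9, N2, C5, C4 and C3. The acetyl group on C5 and the ethyl group on C4 therefore stand on neighbouring ring carbons, and the hydrogen on C3 stands next to O9.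

In the drawing of the product, C5-N2 drops to a double bond and C4-C3 drops to a double bond. N2-O9 is drawn as a single bond on both sides. The formal charges on N2 and O9 are gone from the product, and every atom of the two molecules ends up in it. The acetyl and ethyl groups keep their own bonds as drawn. At the saddle point of this step, the reacting atoms form a ring of five atoms.

Each number in a solvent rests on single points at the gas-phase geometries, in electronic energy at B3LYP-D3(BJ)/def2-SVP, and is set against the gas phase; the barrier is counted from the complex of the two partners; up to 0.5 kcal/mol counts as about the same. For this step the calculation finds a barrier of 14.5 kcal/mol in the gas phase. Acetonitrile raises the barrier by 1.1 kcal/mol in the conductor-like model and raises it by 1.5 kcal/mol in SMD. Toluene raises the barrier by 0.6 kcal/mol in the conductor-like model and raises it by 1.0 kcal/mol in SMD. Between the two solvents in the conductor-like model the barrier differs by 0.5 kcal/mol, which counts as about the same. Charges are IAO charges. The labelled atoms are C5, N2 and O9 of the nitrile oxide and C3 and C4 of the alkyne, where C5-C4 and O9-C3 form and C5-N2 and C4-C3 drop to double bonds as drawn. The labelled atoms bear 0.23 e less charge, whatever its sign, at the transition state than at the reactant end of the path. Take the 7,221 steps computed alike whose labelled atoms bear over 0.10 e less charge, signs aside, at the transition state: in every 100 of them acetonitrile in the conductor-like model lowers the barrier in 31, leaves it about the same in 37 and raises it in 32; this step is among the 32 with the higher barrier; in SMD acetonitrile raises this step's barrier.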